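`C[N+:2](=[CH2:4])[N-:3]C(=O)C(F)(F)F.CO[C:5](C)=[CH2:6]>>CO[C@@:5]1(C)[N:3](C(=O)C(F)(F)F)[N:2](C)[CH2:4][CH2:6]1`

`C[N+:2](=[CH2:4])[N-:3]C(=O)C(F)(F)F.C[C:5](CO)=[CH2:6]>>C[N:2]1[CH2:4][CH2:6][C@@:5](C)(CO)[N:3]1C(=O)C(F)(F)F`

As drawn, from left to right, either reaction is a 1,3-dipolar cycloaddition of an azomethine imine to an alkene.

The single change between the two structures is one group on C5: the methoxy member has a methoxy group there, its oxygen bonded directly to C5, and the hydroxymethyl member has a hydroxymethyl group, whose methylene carbon is bonded to C5 and carries the hydroxyl group. C5 is a reacting atom, so the changed group sits on an atom that gains a bond. The remainder of each alkene is the same: C5 also carries a methyl group and is double-bonded to C6, an unsubstituted methylene end. The dipole is also the same in both members. N2 carries a methyl group and a positive formal charge and is double-bonded to the methylene carbon C4. N3, bonded to N2, carries a negative formal charge and a trifluoroacetyl group. Two bonds form, C4-C6 and N3-C5, and none breaks. C4-N2 drops to a single bond, and C6-C5 drops to a single bond. Each product is a pyrazolidine, a saturated five-membered ring with two adjacent nitrogen atoms. Its ring runs N2, C4, C6, C5, N3. N2 keeps its methyl group, N3 keeps its trifluoroacetyl group, and C5 holds the methyl group and the changed group.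

Which barrier is the lower is said only for gaps over 1.0 kcal/mol; both members' barriers are counted from the separated molecules; each structure is the one optimised at B3LYP-D3(BJ)/def2-SVP, whatever the level of its energy; all barriers here are electronic energies in the gas phase. At M06-2X/def2-TZVP the barrier is 7.9 kcal/mol for the methoxy member and 9.3 kcal/mol for the hydroxymethyl member; the gap is 1.4 kcal/mol, and the lower barrier is the methoxy member's. At ωB97M-V/def2-TZVP, the methoxy member has a barrier of 7.4 kcal/mol and the hydroxymethyl member one of 8.3 kcal/mol; at 0.9 kcal/mol apart the two are too close to call. From M06-2X/def2-TZVP to ωB97M-V/def2-TZVP the methoxy member's barrier moves by -0.5 kcal/mol and the hydroxymethyl member's by -1.0 kcal/mol; the gap, the hydroxymethyl member's barrier less the methoxy member's, goes from +1.4 kcal/mol to +0.9 kcal/mol: a move of 0.5 kcal/mol. Among 242 counted pairs that 267 reactions of the class form, by size, the median move is 0.7 kcal/mol for a barrier and 0.2 kcal/mol for a gap, and eight gaps of ten move by 0.4 kcal/mol or less; of the 189 pairs with a called gap at M06-2X/def2-TZVP the order is the same at ωB97M-V/def2-TZVP for 182, the other way round for none and too close to call for 7; this pair is among those counted. With a further pair of the class in view, the gap at M06-2X/def2-TZVP carries over to ωB97M-V/def2-TZVP as it is, within 0.4 kcal/mol in eight cases of ten; a barrier by itself moves by 0.7 kcal/mol in the median, at least twice as far as a gap (0.2 kcal/mol); what is counted is what the change of level does to a pair's gap, not the error of either level. Worked on this pair: a move of 0.5 kcal/mol, beyond the allowance of 0.4 kcal/mol; and the order that is called at M06-2X/def2-TZVP cannot be called at ωB97M-V/def2-TZVP.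

How often such an estimate holds was counted on some computed cases of the class; for further cases it may hold less often.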